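Question: the ring `C[c:5]1o[n:8][c:1](N)[c:7]1C` can close a bond from N8 to C5 in one reaction, computed here as two paths whose drawings differ only in a stereochemical mark; which of the two has to cross which barrier?

Begin with the groups on the reacting atoms. In the labelled reactant `C[c:5]1o[n:8][c:1](N)[c:7]1C` the ring has five members. C5 carries a methyl group and is bonded to the ring oxygen and to C7. C7 carries the second methyl group and sits between C5 and C1. C1 carries the amino group and is bonded to N8. N8 is bonded to the ring oxygen, which closes the ring back to C5.

The two paths are set out by two drawings of the product. Path 1 leads to `C[C:7]1=[C:1](N)[N:8]2O[C:5]12C` and path 2 leads to `C[C:7]1=[C:1](N)[N:8]2O[C@:5]12C`. These paths are one and the same reaction, which gives both enantiomers, and any gap between their numbers comes only from the shapes of the structures computed, not from the hand or stereochemical mark drawn. The list of changing bonds is identical on both paths. C5-N8 forms, and with the ring oxygen it closes a ring of three atoms. The double bond drawn in each product lies between C1 and C7. C5 ends with four single bonds, one of them to its methyl group. The two paths go by different names only through the stereochemical mark that path 2 places on C5, while path 1 leaves that carbon unmarked. The full labelled equation of path 1 is `C[c:5]1o[n:8][c:1](N)[c:7]1C>>C[C:5]12O[N:8]1[C:1](N)=[C:7]2C`.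

What would one expect before any number is seen? The forecaster reasoned that the two paths describe one chemical event. It reasoned that the starting ring is flat and achiral, so that N8 could reach C5 from either side with equal ease. The forecaster held that the two transition structures would be mirror images, and that the two products would be mirror images as well. Mirror images should have identical energies, so the forecaster expected any gap to come only from small differences in the optimised geometries.

Now each path is followed to its saddle point. On both, the reacting atoms C5 and N8 form a ring of three atoms there with the ring oxygen, a spectator, while the changing bonds make the larger ring of C5, C7, C1 and N8. The calculation gives C5-N8 measuring 1.87 Å at the transition state of path 1, and for the rival it gives C5-N8 measuring 1.87 Å at the transition state of path 2. Set side by side, C5-N8 at the transition state of path 1, 1.87 Å, and that bond at the transition state of path 2, 1.87 Å, are about the same. On the position of the saddle point along the way, the transition state is early in both paths.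

The next question is how high the climb is, and for that a convention is needed: barriers are counted from the minimum at the reactant end of the path; unless something else is named they are given in electronic energy, in the gas phase, at ωB97M-V/def2-TZVP//B3LYP-D3(BJ)/def2-SVP. On the forecast of the two heights, the blind forecast that the two barriers would come out about the same holds: the barrier in electronic energy above the minimum at the reactant end of the path at ωB97M-V/def2-TZVP//B3LYP-D3(BJ)/def2-SVP in the gas phase on path 1, 88.7 kcal/mol, and that on path 2, 88.7 kcal/mol, are about the same. For the gap itself the calculation finds that the barrier in electronic energy above the minimum at the reactant end of the path at ωB97M-V/def2-TZVP//B3LYP-D3(BJ)/def2-SVP in the gas phase of path 2 and that of path 1 lie 0.0 kcal/mol apart, which counts as about the same. At the level of the geometries the calculation gives a barrier of 91.6 kcal/mol in electronic energy above the minimum at the reactant end of the path at B3LYP-D3(BJ)/def2-SVP in the gas phase on path 1. The companion value is a barrier of 91.6 kcal/mol in electronic energy above the minimum at the reactant end of the path at B3LYP-D3(BJ)/def2-SVP in the gas phase on path 2.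

What of the far end of each path? According to the calculation, the reaction energy in electronic energy between the minima at the two ends of the path at ωB97M-V/def2-TZVP//B3LYP-D3(BJ)/def2-SVP in the gas phase on path 1, 65.3 kcal/mol, and that on path 2, 65.3 kcal/mol, are about the same.

The answer to the question as posed is then that path 1 and path 2 are the same reaction, with the same barrier, so there is no winner to name.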